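Read from the structures, `C/[CH:12]=[CH:10]/[CH2:6][O:11][c:9]1[cH:8][cH:3][c:4](C(N)=O)[cH:5][cH:1]1>>C[C@@H:12]([CH:10]=[CH2:6])[C@@H:8]1[C:9](=[O:11])[CH:1]=[CH:5][C:4](C(N)=O)=[CH:3]1` places a methyl group on C12, at the outer end of the chain's double bond, and a hydrogen on C8, the ring carbon next to C9. O11 links the chain through C6 to the ring at C9, and the amide group stands on C4, reached from C9 through C8 and C3. To get from left to right, the new bond C8-C12 forms and O11-C6 breaks; C9-O11 rises to a double bond, C6-C10 rises to a double bond and C10-C12 drops to a single bond. As drawn, from left to right, this step is a Claisen-type [3,3]-sigmatropic rearrangement of an allyl vinyl or allyl aryl ether, sulfide or amine. The saddle point between the two ends has the chair shape.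

How high is that saddle point above the reactant? Is its height one number, or does it shift with the kind of energy quoted? And what happens to it when the geometries stay and the level of theory changes?

For what follows, unless something else is named, an energy here is an electronic energy at ωB97M-V/def2-TZVP on geometries from B3LYP-D3(BJ)/def2-SVP in the gas phase and a barrier is counted from the reactant at its lowest located minimum. The calculation assigns the step a barrier of 40.0 kcal/mol above the reactant at its lowest located minimum, in electronic energy at ωB97M-V/def2-TZVP//B3LYP-D3(BJ)/def2-SVP in the gas phase.

Zero-point energy is the first term to enter, and the step then shows a barrier of 38.3 kcal/mol above the reactant at its lowest located minimum, in electronic energy with zero-point energy at ωB97M-V/def2-TZVP//B3LYP-D3(BJ)/def2-SVP in the gas phase. Beside that figure, at B3LYP-D3(BJ)/def2-SVP in the gas phase, electronic energy with zero-point energy in place of electronic energy lowers the barrier, counted from the reactant at its lowest located minimum, by 1.7 kcal/mol. Enthalpy comes next, with a barrier of 38.0 kcal/mol above the reactant at its lowest located minimum, in enthalpy at ωB97M-V/def2-TZVP//B3LYP-D3(BJ)/def2-SVP in the gas phase. Alongside it, at B3LYP-D3(BJ)/def2-SVP in the gas phase, enthalpy in place of electronic energy lowers the barrier, counted from the reactant at its lowest located minimum, by 2.0 kcal/mol.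

The free energy of activation is the difference in Gibbs free energy between the transition state and the reactant, the quantity that enters a rate expression. For this step the calculation yields a barrier of 39.4 kcal/mol above the reactant at its lowest located minimum, in free energy (harmonic, 1 atm) at ωB97M-V/def2-TZVP//B3LYP-D3(BJ)/def2-SVP in the gas phase. Beside it, at B3LYP-D3(BJ)/def2-SVP in the gas phase, free energy (harmonic, 1 atm) in place of electronic energy moves the barrier, counted from the reactant at its lowest located minimum, by 0.6 kcal/mol: the two values count as about the same. With the low modes treated after Grimme, the step has a barrier of 39.1 kcal/mol above the reactant at its lowest located minimum, in free energy (low modes after Grimme, 1 atm) at ωB97M-V/def2-TZVP//B3LYP-D3(BJ)/def2-SVP in the gas phase. The standard state is the remaining choice, and here the step has a barrier of 39.4 kcal/mol above the reactant at its lowest located minimum, in free energy (harmonic, 1 M) at ωB97M-V/def2-TZVP//B3LYP-D3(BJ)/def2-SVP in the gas phase, or a barrier of 39.1 kcal/mol above the reactant at its lowest located minimum, in free energy (low modes after Grimme, 1 M) at ωB97M-V/def2-TZVP//B3LYP-D3(BJ)/def2-SVP in the gas phase.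

Now the geometries stay and the method changes. Keeping the structures of the saddle point and of the minima on both sides as B3LYP-D3(BJ)/def2-SVP gave them, the barrier in electronic energy above the reactant at its lowest located minimum in the gas phase is 34.0 kcal/mol at B3LYP-D3(BJ)/def2-SVP, 32.4 kcal/mol at B3LYP-D3(BJ)/6-31G(d), 37.8 kcal/mol at PBE0-D3(BJ)/def2-SVP, 39.9 kcal/mol at ωB97X-D/def2-TZVP and 40.0 kcal/mol at ωB97M-V/def2-TZVP. One comparison keeps the functional and changes the basis set: set against B3LYP-D3(BJ)/def2-SVP, B3LYP-D3(BJ)/6-31G(d)//B3LYP-D3(BJ)/def2-SVP lowers the barrier, counted from the reactant at its lowest located minimum, by 1.6 kcal/mol; both barriers are in electronic energy in the gas phase. Another changes the functional on the same basis set: set against B3LYP-D3(BJ)/def2-SVP, PBE0-D3(BJ)/def2-SVP//B3LYP-D3(BJ)/def2-SVP raises the barrier, counted from the reactant at its lowest located minimum, by 3.8 kcal/mol; both barriers are in electronic energy in the gas phase. A third changes functional and basis set alike: set against B3LYP-D3(BJ)/def2-SVP, ωB97X-D/def2-TZVP//B3LYP-D3(BJ)/def2-SVP raises the barrier, counted from the reactant at its lowest located minimum, by 5.9 kcal/mol; both barriers are in electronic energy in the gas phase.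

The step ends with a reaction energy of 16.8 kcal/mol between the minima at the two ends of the path, in electronic energy at B3LYP-D3(BJ)/def2-SVP in the gas phase. The same path carries a reaction energy of 14.4 kcal/mol between the minima at the two ends of the path, in electronic energy at ωB97M-V/def2-TZVP//B3LYP-D3(BJ)/def2-SVP in the gas phase.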